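A: Read the groups off the drawn step: `c1(nncc2n1c(nc2C)-c1ccccc1)SC[CH:7]=[CH2:6].C1CCCC(C1)[C:8]#[N+:4][O-:1]>>Cc1nc(n2c(nncc21)SC[C@H:7]1[O:1][N:4]=[C:8](C2CCCCC2)[CH2:6]1)-c1ccccc1`. In the substrate, C6 is a bare methylene end of the double bond. C7 bears a methylene joined through sulfur to the fused ring system. In the cyclohexyl nitrile oxide, C8 bears the cyclohexyl ring and is bonded to N4, and O1 sits on N4.

B: Which bonds must form?

A: C6-C8 forms and C7-O1 forms. The product holds a new five-membered ring.

A: The reaction is a cycloaddition of a nitrile oxide to a terminal alkene.

B: What would one expect from the structures?

A: The forecaster was given the structures, the bonds that change, the method and the questions, and no number. The forecaster reasoned that the alkene was essentially unactivated, so it expected no strong electronic acceleration. The cyclohexyl group should raise the barrier only slightly.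

B: And the large ring system on the substrate?

A: The forecaster thought the electron-poor ring surface would hold the polar dipole. That attraction should be partly given up at the saddle point, so the barrier should be higher.

B: What about the two new contacts?

A: The forecaster expected carbon-carbon bonding to run ahead of carbon-oxygen bonding. It reasoned that the carbon-oxygen contact should stay longer because the oxygen end should bond later and C7 should be slightly more encumbered.

B: Then let us see the saddle point.

A: The optimised structure has lengths of 2.15 Å for C6-C8 and 2.28 Å for C7-O1 at the saddle. For the carbon-carbon contact, the guess of 2.25 Å for C6-C8 was 0.10 Å too long. The guess of 2.40 Å for C7-O1 was 0.12 Å too long. The new ring of the product has a C6-C8 distance of 1.51 Å at the path's product end and C7-O1 at 1.44 Å at the end of the path.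

B: How do the bonds look at the saddle point in terms of bond order?

A: Charges and Wiberg bond orders are from GFN2-xTB. The two new contacts show C6-C8 with a bond order of 0.28 at the saddle point and C7-O1 with a bond order of 0.19. Beside them stand C6-C7 with a bond order of 1.68, C8-N4 with a bond order of 2.11 and N4-O1 with a bond order of 1.35.

B: How high is the climb?

A: The measure is gas-phase electronic energy, from the complex of the two partners. The origin of coordinates and energies is a neural network potential named OrbMol v2. The potential was built to copy ωB97M-V with def2-TZVPD. Geometries and energies both carry a correction from a small network trained on similar steps at the potential's target DFT level. The calculation shows a barrier of 20.3 kcal/mol. On that height, the blind guess of 18.0 kcal/mol for the barrier proved 2.3 kcal/mol too low. Only one starting arrangement and conformer of the partners was followed.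

B: And the product side?

A: This step carries a -41.6 kcal/mol reaction energy between the two end minima.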